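`O=[C:3]=[CH:7]Br.CCC[CH:2]=[O:4]`

What does exchanging the propyl group on C2 of the aldehyde for a dimethoxymethyl group change in the reaction of that aldehyde with the ketene `O=[C:3]=[CH:7]Br`?

In the drawn structures, C2 and O4 are the carbonyl group of the aldehyde, and C3 and C7 are the carbon-carbon double bond of the ketene. C7 carries the bromine and a hydrogen, and C3 carries the ketene oxygen. The ketene is the same in both members. The aldehyde of the propyl member is `CCC[CH:2]=[O:4]`, and that of the dimethoxymethyl member is `COC([CH:2]=[O:4])OC`. The varied group stands directly on C2, an atom that gains a bond. In the propyl member this is a chain of three carbons; in the dimethoxymethyl member it is one carbon carrying two methoxy groups. Two bonds form, C7-C2 and C3-O4. C7-C3 drops to a single bond, and C2-O4 drops to a single bond.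

How high is the barrier in each member? How long are the new bonds at each transition state, and what charge sits on the atoms of the aldehyde's carbonyl group?

For all that comes next, the level is ωB97M-V/def2-TZVP//B3LYP-D3(BJ)/def2-SVP in the gas phase and the energies are given in electronic energy, unless something else is named; a barrier is counted from the separated molecules. In the calculation, from the dimethoxymethyl member to the propyl member the barrier in electronic energy above the separated molecules at ωB97M-V/def2-TZVP//B3LYP-D3(BJ)/def2-SVP in the gas phase goes up by 2.9 kcal/mol, from 15.8 kcal/mol to 18.7 kcal/mol.

At the saddle points, the bond orders are of Wiberg's kind, in the IAO basis and the charges are IAO charges, at B3LYP-D3(BJ)/def2-SVP. The varied group stands on C2, and C7-C2 is the new bond at that atom. How long is it in each member? The optimised structures answer that C7-C2 at the transition state of the propyl member, 2.42 Å, is longer than that bond at the transition state of the dimethoxymethyl member, 2.22 Å. Then comes C3-O4, the new bond at the carbonyl oxygen. Here C3-O4 at the transition state of the dimethoxymethyl member, 1.89 Å, is longer than that bond at the transition state of the propyl member, 1.67 Å. How evenly do the two new bonds stand in the dimethoxymethyl member? Computed progress says that C3-O4 and C7-C2 are about equally far along at the transition state of the dimethoxymethyl member. As for the place of the saddle point on the path, the transition state is early in both members.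

Where does the step end? The product of each member, `CCC[C@H]1OC(=O)[C@@H]1Br` and `COC(OC)[C@@H]1OC(=O)[C@H]1Br`, is a four-membered ring. Between the two sides of the step, the reaction energy in electronic energy between the separate, relaxed molecules of the two sides at ωB97M-V/def2-TZVP//B3LYP-D3(BJ)/def2-SVP in the gas phase for the propyl member, -36.8 kcal/mol, is higher than that for the dimethoxymethyl member, -41.3 kcal/mol.

Each member also has a barrier from the geometry calculation itself: the barrier in electronic energy above the separated molecules at B3LYP-D3(BJ)/def2-SVP in the gas phase for the propyl member, 14.5 kcal/mol, is higher than that for the dimethoxymethyl member, 11.4 kcal/mol.

Now the charges at the transition state, taking the carbon of the carbonyl group and then its oxygen. On the carbon side, the charge on C2 at the transition state of the dimethoxymethyl member, 0.21 e, and that at the transition state of the propyl member, 0.23 e, are about the same. On the oxygen side, the charge on O4 at the transition state of the dimethoxymethyl member, -0.41 e, is more negative than that at the transition state of the propyl member, -0.33 e.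

Does the charge on O4 at the transition state go along with the barrier?

In this pair the lower barrier in electronic energy above the separated molecules at ωB97M-V/def2-TZVP//B3LYP-D3(BJ)/def2-SVP in the gas phase goes with the more negative charge on O4 at the transition state.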